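The bonds at stake in `c1cc(C2CCCC2)[n:1][c:7]([N:8]=[N+:6]=[N-:9])c1>>c1cc(C2CCCC2)[n:1]2[n:9][n:6][n:8][c:7]2c1` are N1-N9, C7-N8 and N6-N9. Of these, N1-N9 is the one new bond, and no bond breaks as drawn. The reactant is a pyridine with substituents on both carbons that flank the ring nitrogen N1: C7 carries the azide group, and the carbon on the other side of N1 carries a cyclopentyl group. The azide group is a chain of nitrogens, with N8 on C7, then N6, then the terminal N9. As drawn, N6 bears a formal positive charge and N9 a formal negative one. N1 has no bond to the azide chain in the reactant, and the end of that chain, N9, is the atom joined to it in the product. The link between them runs through C7, N8 and N6, so the new bond closes a ring within one molecule. Nothing enters and nothing leaves: no hydrogen moves, the cyclopentyl group stays on its carbon, and reactant and product are isomers. The product is drawn as a fused bicycle with no formal charges. Its rings are a six-membered ring and a five-membered ring that share one edge. The five-membered ring holds four nitrogens and one carbon, which makes it a tetrazole ring. Its atoms are N1, N9, N6, N8 and C7, and N1 and C7 also belong to the pyridine ring. N1 becomes a bridgehead atom, bonded to N9 as well as to its two neighbours in the six-membered ring. What remains is the height of the barrier to this ring closure.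

Each number in a solvent rests on single points at the gas-phase geometries, in electronic energy at B3LYP-D3(BJ)/def2-SVP, and is set against the gas phase; the barrier is counted from the minimum at the reactant end of the path; up to 0.5 kcal/mol counts as about the same. For this closure the calculation finds a barrier of 19.5 kcal/mol in the gas phase. In the conductor-like model acetonitrile lowers the barrier by 1.4 kcal/mol and toluene lowers it by 0.7 kcal/mol. In SMD acetonitrile lowers the barrier by 2.2 kcal/mol and toluene lowers it by 1.4 kcal/mol. For acetonitrile SMD leaves the barrier 0.8 kcal/mol below the conductor-like model's, the larger of the two gaps between the models. Charges are IAO charges. The labelled atoms are the ring nitrogen N1, the ring carbon C7 and the azide nitrogens N8, N6 and N9, and at them N1-N9 forms while C7-N8 and N6-N9 change in bond order, the former upward and the latter downward. At the transition state the labelled atoms bear 0.36 e less charge, signs aside, than at the reactant end of the path. Take 100 steps computed alike whose labelled atoms bear over 0.10 e less charge, signs aside, at the transition state: acetonitrile in the conductor-like model lowers the barrier in 31 of them, leaves it about the same in 35 and raises it in 34; this step is among the 31 with the lower barrier; in SMD acetonitrile lowers this step's barrier.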